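Here is the step as drawn, and you can read a good deal off it at once: `CC(C)C[C:9]([C-:8](C(F)(F)F)[N+:6](C)=[CH2:2])=[O:1]>>CC(C)C[C:9]1=[C:8](C(F)(F)F)[N:6](C)[CH2:2][O:1]1`. As drawn, from left to right, this step is a ring closure of an acyl azomethine ylide to a 4-oxazoline. What sits on the reacting atoms on the left? C8 carries a trifluoromethyl group and the formal minus charge. N6 carries a methyl group and the formal plus charge, and C2 is a methylene end. C9 is a carbonyl carbon with a branched alkyl chain. You are looking at one open-chain molecule, `[CH2:2]=[N+:6](C)[C-:8]([C:9](=[O:1])CC(C)C)C(F)(F)F`, and both ends of the new bond lie within it. On the right stands one neutral molecule, `CC(C)C[C:9]1=[C:8](C(F)(F)F)[N:6](C)[CH2:2][O:1]1`, with a five-membered ring that holds one oxygen and one nitrogen. Which bond is new on the product side? It is C2-O1, between the methylene end and the carbonyl oxygen, and it closes the ring. Is any connection between two atoms gone? None is: what you lose are double bonds. N6-C2 drops to a single bond, and C9-O1 drops to a single bond as well. Meanwhile, C8-C9 rises to a double bond. And the charges? The formal minus on C8 and the formal plus on N6 are both gone on the product side, where N6 is a neutral amine nitrogen. The two reaction energies told here are taken between the reactant and the product, each at its lowest located minimum, as the product side's energy less the reactant side's; the level is B3LYP-D3(BJ)/def2-SVP in the gas phase, for geometries and harmonic frequencies too; throughout this class one molecule becomes another; 298.15 K, every species an ideal gas at 1 atm; the entropy term means minus the temperature times the entropy of the product side less that of the reactant side, so lost entropy shows as a plus. In electronic energy the reaction energy is -11.4 kcal/mol, in free energy -9.8 kcal/mol: this step's correction comes to +1.6 kcal/mol. The number of molecules stays the same, so translation and nearly all rotation carry over: the entropy term alone comes to +0.7 kcal/mol; the remaining +0.9 kcal/mol of the correction comes from zero-point energy and thermal enthalpy. Across all classes, over 17,607 computed steps in which one molecule becomes another (none larger than 26 non-hydrogen atoms), the median correction is +0.1 kcal/mol, four in five from -1.6 kcal/mol to +3.1 kcal/mol; so the rule by the count of molecules reads, for a step of no known class: its electronic reaction energy unchanged, with 3.0 kcal/mol as the margin. Taken by itself, this class has 55 counted steps with a median correction of +1.3 kcal/mol, and +0.8 kcal/mol to +1.8 kcal/mol holds four in five; this step lies inside that range. On a further step of the class the estimate of the reaction energy in free energy is its electronic reaction energy plus 1.3 kcal/mol, with a margin of 0.5 kcal/mol, that range's farthest reach from its median, which covers at least four in five of the counted steps; the two margins come from how far the corrections scatter; the error of the level itself is in neither. On this step the rule by the count of molecules adds nothing: -11.4 kcal/mol against -9.8 kcal/mol computed, 1.6 kcal/mol apart, inside the count's margin of 3.0 kcal/mol. The class's rule, worked likewise: -11.4 kcal/mol plus 1.3 kcal/mol gives -10.1 kcal/mol, and that lies 0.3 kcal/mol from the computed -9.8 kcal/mol, inside the class's margin of 0.5 kcal/mol; on this step the class's rule is the closer of the two.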